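Start with the two substrates as drawn. The hydroxy member is `N#[C:7][NH:2][C:4](=[O:9])O` and the hydrogen member is `N#[C:7][NH:2][CH:4]=[O:9]`. In each, a cyano group hangs by its carbon C7 on the nitrogen N2, N2 is joined to the carbonyl carbon C4, and C4 carries the carbonyl oxygen O9. The step moves the cyano group from nitrogen to oxygen; for the hydroxy member it reads `N#[C:7][NH:2][C:4](O)=[O:9]>>[H]/[N:2]=[C:4](\O)[O:9][C:7]#N`. The N2-C7 bond breaks. The C7-O9 bond forms. Within the skeleton, N2-C4 rises to a double bond, and C4-O9 drops to a single bond. The reacting atoms N2, C4, O9 and C7 make up a ring of four atoms at the transition state.

The one change sits on C4: a hydroxy group in one substrate, a hydrogen in the other. C4 is bonded to both N2 and O9, the two atoms between which the cyano group is handed over. C4 keeps all its neighbours.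

From the structures alone, the forecaster pictured C7 as bridging the two heteroatoms in the ring. The forecaster reasoned that C4 would become short of electrons there, since the lone pairs on N2 and O9 would be partly busy with C7. A hydroxy group on C4 was expected to feed its own lone pair into that centre. The forecaster thought that the same group would also stabilise the starting carbamic acid, but it reasoned that the transition state should profit by the greater amount. The forecaster therefore expected the hydroxy member to have the lower barrier, by a narrow but clear margin.

A word on conventions comes before any energy: unless something else is named, an energy here is an electronic energy at ωB97M-V/def2-TZVP on geometries from B3LYP-D3(BJ)/def2-SVP in the gas phase, and a barrier is counted from the minimum at the reactant end of the path. Turning to the two barriers: the blind forecast that the hydroxy member would have the lower barrier does not hold: the barrier in electronic energy above the minimum at the reactant end of the path at ωB97M-V/def2-TZVP//B3LYP-D3(BJ)/def2-SVP in the gas phase for the hydrogen member, 57.8 kcal/mol, is lower than that for the hydroxy member, 65.9 kcal/mol. In the calculation, the barrier in electronic energy above the minimum at the reactant end of the path at ωB97M-V/def2-TZVP//B3LYP-D3(BJ)/def2-SVP in the gas phase of the hydroxy member lies 8.1 kcal/mol above that of the hydrogen member. The blind forecast of 2.0 kcal/mol for the gap by which the hydroxy member would lie below the other, both barriers taken in electronic energy above the minimum at the reactant end of the path at ωB97M-V/def2-TZVP//B3LYP-D3(BJ)/def2-SVP in the gas phase, came out 10.1 kcal/mol too large.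

Now the two transition states, and here by bond order is meant the Wiberg bond order in the IAO basis, at B3LYP-D3(BJ)/def2-SVP. The bonds to ask about are those to the migrating carbon, C7-O9 and N2-C7, and the optimised saddle points answer for both at once: the two members are about the same in the C7-O9 distance, the N2-C7 distance, the share of its change in bond order that C7-O9 has made and the share of its change in bond order that N2-C7 has made, all at the transition state. On their place along the path, the transition state is central in both members.

What remains is where the step ends, at the oxygen-bound cyanates `[H]/N=C(\O)OC#N` and `[H]/N=C/OC#N`: the reaction energy in electronic energy between the minima at the two ends of the path at ωB97M-V/def2-TZVP//B3LYP-D3(BJ)/def2-SVP in the gas phase for the hydroxy member, 31.9 kcal/mol, is higher than that for the hydrogen member, 21.9 kcal/mol.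

The geometries' own level can be read beside all this. The computed path shows a barrier for the hydroxy member of 67.7 kcal/mol in electronic energy above the minimum at the reactant end of the path at B3LYP-D3(BJ)/def2-SVP in the gas phase. Its counterpart has a barrier for the hydrogen member of 60.2 kcal/mol in electronic energy above the minimum at the reactant end of the path at B3LYP-D3(BJ)/def2-SVP in the gas phase.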